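The ring of atoms in which the bonds change, at the saddle point of `OC/[CH:9]=[NH+:1]\[CH2-:3].C=[CH:6]N>>C=[C:6](N)[CH2:3][NH:1][CH2:9]CO`, has five members: N1, C3, C6, H6 and C9. The class of this step gathers steps that start from two molecules, drawn from a public data set and recomputed at one level, in each of which, as here, a carbon-carbon bond forms, a carbon-hydrogen bond forms, a carbon-hydrogen bond breaks and a carbon-nitrogen double bond becomes a single bond. Of a structure only the changing bonds, and which of them have an atom in common, decide on membership; 10 non-hydrogen atoms is the largest member's size.

One molecule, `[CH2-:3]/[NH+:1]=[CH:9]\CO`, is a three-atom chain of C3, N1 and C9, with a formal positive charge on N1 and a formal negative charge on C3. C3 is a methylene end, bearing two hydrogens and its bond to N1. N1 carries one hydrogen and a double bond to C9. C9 bears one hydrogen and a hydroxymethyl group. The other molecule, `C=[CH:6]N`, is an enamine: C6 carries an amino group, the hydrogen H6 and a double bond to an unlabelled methylene carbon. C3-C6 forms between the charged methylene end and the carbon bearing the amino group. C6-H6 breaks, and C9-H6 forms at the other end of the chain. C9-N1 drops to a single bond. The product is neutral: C6 now bears C3 where H6 stood, C9 bears the former H6 as a second hydrogen beside the hydroxymethyl group, and N1 is an uncharged amine nitrogen between C3 and C9.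

Both barriers count from the separated molecules, at B3LYP-D3(BJ)/def2-SVP in the gas phase, with geometries and harmonic frequencies of that level; in this class two molecules meet at the saddle point. No vibration is ever at rest; what all of them keep at absolute zero is the zero-point energy, and its change enters the barrier. This step's barrier: 23.3 kcal/mol in electronic energy, 22.7 kcal/mol with zero-point energy; the correction is -0.6 kcal/mol. 64 steps counted for the class: a median correction of -0.9 kcal/mol, four in five between -1.6 kcal/mol and -0.2 kcal/mol; this step's correction lies inside that range. On a further step of the class take 0.9 kcal/mol off the electronic barrier and keep a margin of 0.7 kcal/mol: that held in at least four of five counted steps. Tried on this step: 23.3 kcal/mol with 0.9 kcal/mol taken off comes to 22.4 kcal/mol; the calculation gives 22.7 kcal/mol: 0.3 kcal/mol off, inside the margin.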